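How different is the barrier of a step like this one when it is quoted in two kinds of energy, and what margin do I keep on a further step of the same sort?

Let us take it slowly, beginning with the drawing, `[CH2:1]=[CH2:5].C[CH:6](N)[CH:3](N)O>>[CH3:5][CH3:1].C/[C:6](N)=[C:3](\N)O`: C3 carries an amino group and a hydroxyl group, C6 next to it carries an amino group and a methyl group, and C1 and C5 carry two hydrogens each besides their double bond. The steps classed with this one are steps that start from two molecules, taken from a public data set and computed anew; they share one pattern of bonds with it: two carbon-hydrogen bonds form, two carbon-hydrogen bonds break, a carbon-carbon single bond becomes a double bond and a carbon-carbon double bond becomes a single bond. In the steps of one class the same bonds change and the same ones share an atom; the members have at most 10 non-hydrogen atoms.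

Now the step itself. The left side holds two molecules. One is ethene, whose two carbons are C1 and C5. The other is a saturated chain of three carbons: a methyl carbon, then C6, then C3 at the end, with C3-C6 drawn as a single bond. H3 sits on C3 and H6 sits on C6. C3-H3 breaks and C5-H3 forms, and in the same step C6-H6 breaks and C1-H6 forms. C5-C1 drops to a single bond, and C3-C6 rises to a double bond. At the saddle point the reacting atoms form a ring of six atoms, made up of C1, C5, H3, C3, C6 and H6. New in the products are ethane, whose carbons C1 and C5 now bear three hydrogens each, and an alkene whose double-bonded carbons C3 and C6 bear the amino and hydroxyl pair and the amino and methyl pair.

One level throughout, B3LYP-D3(BJ)/def2-SVP, geometries and harmonic frequencies included; 298.15 K, ideal gases at 1 atm each; in this class two molecules meet at the saddle point; each barrier is taken from the separated molecules. To the electronic barrier are added the changes in zero-point energy and thermal enthalpy and the entropy term, which is minus the temperature times the change in entropy. This step's barrier goes from 38.3 kcal/mol in electronic energy to 46.0 kcal/mol in free energy: by +7.7 kcal/mol. Two molecules become one unit at the saddle point, so free motion turns into vibration: the entropy term alone comes to +11.1 kcal/mol. Counted over 74 of the class's steps, the correction has a median of +8.1 kcal/mol; the middle four fifths reach from +7.2 kcal/mol to +9.0 kcal/mol; the step told here lies inside that range. With only the electronic barrier of a further step in hand: add 8.1 kcal/mol, keep 0.9 kcal/mol as margin; at least four of five counted steps lay inside. Tried on this step: 38.3 kcal/mol and 8.1 kcal/mol add up to 46.4 kcal/mol; the calculation gives 46.0 kcal/mol: 0.4 kcal/mol off, inside the margin. B3LYP-D3(BJ)/def2-SVP puts this step's electronic barrier too low: on the same geometries ωB97M-V/def2-TZVP gives 51.9 kcal/mol.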